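Note to self, on what "the barrier" means. Bonds to make in `CC[C:1](CC)=[C:3]=O.CO[C:6]#[CH:9]>>CC[C:1]1(CC)[C:3](=O)[C:6](OC)=[CH:9]1`: C1-C9 forms and C3-C6 forms. C1-C3 drops to a single bond, and C6-C9, drawn triple on the left, is drawn double on the right. Nothing breaks outright as drawn. As drawn, from left to right, this step is a [2+2] cycloaddition of a ketene with an alkyne to a cyclobutenone. Reading the structures: C1 carries the two ethyl groups, C3 carries the oxygen, C6 carries the methoxy group and C9 carries a hydrogen. C1 is joined to C9 and C3 to C6, so a ring closes.

How high is the barrier of this step? And whenever somebody quotes "the barrier", which number is it: which kind of energy, counted from which starting point? There is one saddle point here and several correct numbers for it, and I want them in order.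

The convention for these notes: the level is ωB97M-V/def2-TZVP//B3LYP-D3(BJ)/def2-SVP in the gas phase, the energies are given in electronic energy and a barrier is counted from the separated molecules, unless something else is named. The bare electronic count has a barrier that comes to 26.3 kcal/mol above the separated molecules, in electronic energy at ωB97M-V/def2-TZVP//B3LYP-D3(BJ)/def2-SVP in the gas phase.

Now go through the kinds of energy, one at a time. The first correction brings a barrier that comes to 26.6 kcal/mol above the separated molecules, in electronic energy with zero-point energy at ωB97M-V/def2-TZVP//B3LYP-D3(BJ)/def2-SVP in the gas phase. Going from electronic energy to electronic energy with zero-point energy at B3LYP-D3(BJ)/def2-SVP in the gas phase moves the barrier, counted from the separated molecules, by 0.3 kcal/mol: the two values count as about the same.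

The next quantity is the heat taken up at constant pressure in going from the starting point to the saddle point, thermal motion included. Then comes a barrier that comes to 26.1 kcal/mol above the separated molecules, in enthalpy at ωB97M-V/def2-TZVP//B3LYP-D3(BJ)/def2-SVP in the gas phase. Going from electronic energy to enthalpy at B3LYP-D3(BJ)/def2-SVP in the gas phase moves the barrier, counted from the separated molecules, by 0.2 kcal/mol: the two values count as about the same.

The next entry is a barrier that comes to 38.9 kcal/mol above the separated molecules, in free energy (harmonic, 1 atm) at ωB97M-V/def2-TZVP//B3LYP-D3(BJ)/def2-SVP in the gas phase. Going from electronic energy to free energy (harmonic, 1 atm) at B3LYP-D3(BJ)/def2-SVP in the gas phase raises the barrier, counted from the separated molecules, by 12.6 kcal/mol. Now the low modes: the saddle point stands at a barrier that comes to 39.4 kcal/mol above the separated molecules, in free energy (low modes after Grimme, 1 atm) at ωB97M-V/def2-TZVP//B3LYP-D3(BJ)/def2-SVP in the gas phase. The standard state is the last thing to vary, and the harmonic treatment brings a barrier that comes to 37.0 kcal/mol above the separated molecules, in free energy (harmonic, 1 M) at ωB97M-V/def2-TZVP//B3LYP-D3(BJ)/def2-SVP in the gas phase. With the low modes treated as above, the entry is a barrier that comes to 37.5 kcal/mol above the separated molecules, in free energy (low modes after Grimme, 1 M) at ωB97M-V/def2-TZVP//B3LYP-D3(BJ)/def2-SVP in the gas phase.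

Where does the count start? So far the two partners have been counted apart. From the complex they form, the calculation finds a barrier that comes to 30.1 kcal/mol above the complex of the two partners, in electronic energy at ωB97M-V/def2-TZVP//B3LYP-D3(BJ)/def2-SVP in the gas phase. The free-energy entry from the same zero is a barrier that comes to 32.8 kcal/mol above the complex of the two partners, in free energy (harmonic, 1 atm) at ωB97M-V/def2-TZVP//B3LYP-D3(BJ)/def2-SVP in the gas phase.

Next question: how far apart do the two zeros lie? Counted from the complex of the two partners the barrier in electronic energy at B3LYP-D3(BJ)/def2-SVP in the gas phase is 5.4 kcal/mol higher than counted from the separated molecules. One caution: in a basis of this size each partner borrows the other's basis functions once the two are close, which lowers the complex and the transition state by a few kcal/mol against the separated molecules (basis-set superposition).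

Last, where the step leads. The product is `CCC1(CC)C=C(OC)C1=O`, a four-membered ring. The step has a -49.0 kcal/mol reaction energy between the minima at the two ends of the path, in electronic energy at ωB97M-V/def2-TZVP//B3LYP-D3(BJ)/def2-SVP in the gas phase. It also has a -49.4 kcal/mol reaction energy between the minima at the two ends of the path, in electronic energy at B3LYP-D3(BJ)/def2-SVP in the gas phase.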